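Student: How near can somebody come to the transition state of this cycloaddition with nothing but the drawn structures?

That depends on what there was to see. The forecaster had the two molecules, the product, the list of bonds that change, and the level and medium for which an answer was wanted. It had no energy, no length and no bond order from the calculation. The reaction is `Cl[C:3]#[N+:2][O-:8].O=C1C=C(Cl)C(=O)[CH:5]=[CH:1]1>>O=C1C=C(Cl)C(=O)[C@@H:5]2[C:3](Cl)=[N:2][O:8][C@H:1]12`, and partner A is `[O-:8][N+:2]#[C:3]Cl`, which bears N2, C3 and O8, and partner B is `O=C1[CH:1]=[CH:5]C(=O)C(Cl)=C1`, which bears C1 and C5.

Read the drawing before anything else. In partner A the chlorine sits on C3, C3 is joined to N2, and N2 carries O8, with a formal positive charge on N2 and a formal negative charge on O8. Partner B is a six-membered ring with two carbonyl groups. C1 and C5 are the ends of the ring double bond that bears only hydrogens, and each is next to one of the carbonyl carbons. The other ring double bond carries a chlorine and takes no part. Two bonds form: C3-C5 forms and O8-C1 forms. With C3, N2 and O8 on one side and C1 and C5 on the other, a five-membered ring closes, fused to the six-membered one.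

Now the reasoning from these structures alone. The forecaster reasoned that both new bonds would form in a single step. It reasoned that the two ends of partner A are different atoms, so the two bonds should be unequal in their progress. The forecaster judged partner B to be poor in electrons, since C1 and C5 each stand beside a carbonyl group. It thought that the main interaction would run from the filled pi system of partner A into the empty pi system of the double bond of partner B. The forecaster mistakenly pictured that filled orbital, which in a nitrile oxide is largest on the oxygen, as weighted toward C3 over O8, so it expected C3-C5 to be the shorter contact and O8-C1 the longer. For the energy, the forecaster argued that additions of this kind to activated double bonds should cost a low to moderate climb. It also reasoned that a step which makes two sigma bonds out of pi bonds should release much energy, and that with both contacts still long the saddle point should lie early.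

Then the calculation, beginning with geometry. At the saddle point the reacting atoms form a ring of five atoms. The optimised structure has C3-C5 measuring 2.24 Å at the transition state. On that distance, the forecast of 2.20 Å for C3-C5 came out 0.04 Å too short, which counts as a hit. The other contact appears as O8-C1 measuring 2.32 Å. The forecast of 2.42 Å for O8-C1 came out 0.10 Å too long, which counts as a hit. For scale, the finished ring has C3-C5 measuring 1.52 Å at the product end of the path and O8-C1 measuring 1.47 Å.

How far have the bonds come at that point? A word on terms: by bond order is meant the Wiberg bond order in the IAO basis, by charge the IAO charge, at B3LYP-D3(BJ)/def2-SVP. The new contacts show C3-C5 with a bond order of 0.26 at the transition state and O8-C1 with a bond order of 0.21. In the calculation, the two forming bonds have made 25% of their change in bond order on average. Concerning the place of the saddle point on the path, the blind forecast that the transition state would be early holds: this is an early transition state.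

Last comes the height. The convention is this: unless something else is named, an energy here is an electronic energy at ωB97M-V/def2-TZVP on geometries from B3LYP-D3(BJ)/def2-SVP in the gas phase, and a barrier is counted from the separated molecules. Splitting the climb into parts is possible at the level of the geometry, where the 13.7 kcal/mol of electronic energy to distort partner A, the 3.4 kcal/mol of electronic energy to distort partner B and the electronic interaction energy of -16.0 kcal/mol between them add up to the barrier of 1.1 kcal/mol in electronic energy above the separated molecules at B3LYP-D3(BJ)/def2-SVP in the gas phase. The end of the path is marked by a reaction energy of -50.0 kcal/mol in electronic energy between the separate, relaxed molecules of the two sides at ωB97M-V/def2-TZVP//B3LYP-D3(BJ)/def2-SVP in the gas phase. The climb itself comes out as a 6.0 kcal/mol barrier in electronic energy above the separated molecules at ωB97M-V/def2-TZVP//B3LYP-D3(BJ)/def2-SVP in the gas phase. Against that number, the blind forecast of 11.0 kcal/mol for the barrier in electronic energy above the separated molecules at ωB97M-V/def2-TZVP//B3LYP-D3(BJ)/def2-SVP in the gas phase came out 5.0 kcal/mol too high.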